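`O=[C:4]1[CH2:2][C:3](Cl)=[CH:1][C@H:5](c2ccccc2)[O:6]1`

C5 carries a phenyl group and a hydrogen, and it is bonded to the ring oxygen O6. C3 carries a chlorine and is doubly bonded to C1, and C1 is joined to C5. C2 is a methylene group that sits between C3 and C4. C4 is a carbonyl carbon, bonded to O6 as well. The reactant is a six-membered ring. The step as drawn runs `O=[C:4]1[CH2:2][C:3](Cl)=[CH:1][C@H:5](c2ccccc2)[O:6]1>>O=[C:4]=[O:6].Cl[C:3](=[CH2:2])/[CH:1]=[CH:5]\c1ccccc1`. As drawn, from left to right, this step is a retro-hetero-Diels-Alder loss of carbon dioxide from a 3,6-dihydro-2-pyranone to a diene.

Which bonds have to change? C2-C4 breaks and C5-O6 breaks. C2-C3 rises to a double bond, C1-C5 rises to a double bond, and O6-C4 rises to a double bond. C3-C1 drops to a single bond. On the product side stand two molecules: carbon dioxide, made of C4 and its two oxygens, and an open-chain diene built from C2, C3, C1 and C5, with the chlorine on C3 and the phenyl group on C5. By bond order is meant the Wiberg bond order in the IAO basis, by charge the IAO charge.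

What would one expect from these structures alone? The forecaster reasoned that the ring would split through a single pericyclic transition state. No intermediate was expected on the way. The forecaster reasoned that stretching C5-O6 would place positive or radical character on C5 and that the phenyl group would delocalize it. C2-C4 was expected to lag behind C5-O6, since C2 should gain little stabilization before its double bond to C3 took shape. The forecaster concluded that the path would be concerted but asynchronous. The forecaster argued that departing carbon dioxide and the conjugation of the new diene with the phenyl ring would ease the step, but it thought that two strong bonds would have to give way before the new pi bonds compensated. The transition state should lie roughly midway between reactant and products.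

What do the two breaking bonds look like at the start of the stretch in which the bonds change? In this calculation, the level is B3LYP-D3(BJ)/def2-SVP in the gas phase and the energies are given in electronic energy, unless something else is named; a barrier is counted from the minimum at the reactant end of the path. 1% into the stretch of the path in which the bonds change, the electronic energy at B3LYP-D3(BJ)/def2-SVP in the gas phase stands at 11.4 kcal/mol above the minimum at the reactant end of the path; C2-C4 is 1.52 Å long (bond order 0.94), C5-O6 is 1.60 Å long (0.82).

Which of the two breaking bonds moves ahead of the other along the stretch? The place to look is the point at which each bond has covered its mark. C5-O6 reaches half of its change at 39% of the stretch of the path in which the bonds change. C2-C4 reaches half of its change at 65% of that stretch. The blind forecast that C5-O6 would change before C2-C4 along the path holds: along the path C2-C4 lags behind C5-O6.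

Where does the transition state lie? The transition state lies at 57% of the stretch of the path in which the bonds change. At the transition state, C5-O6 is further along than C2-C4. On the position of this point, the blind forecast that the transition state would be central holds: judged by how far the bond changes have come, the transition state is central.

How high is the climb to that point? The climb comes out as a 36.1 kcal/mol barrier in electronic energy above the minimum at the reactant end of the path at B3LYP-D3(BJ)/def2-SVP in the gas phase. Beside it stands a 44.1 kcal/mol barrier in electronic energy above the minimum at the reactant end of the path at ωB97M-V/def2-TZVP//B3LYP-D3(BJ)/def2-SVP in the gas phase. For the height, the blind forecast of 37.0 kcal/mol for the barrier in electronic energy above the minimum at the reactant end of the path at B3LYP-D3(BJ)/def2-SVP in the gas phase lies 0.9 kcal/mol over the calculated value and counts as a hit.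

How many stages does the path have, from the reactant end to the product end? The blind forecast that the path would run in one stage holds: the path runs in one stage.

What do the two breaking bonds look like at the top of the climb? Look at them at that spot: 57% into the stretch of the path in which the bonds change, the electronic energy at B3LYP-D3(BJ)/def2-SVP in the gas phase stands at 36.1 kcal/mol above the minimum at the reactant end of the path; C2-C4 is 1.76 Å long (bond order 0.62), C5-O6 is 2.28 Å long (0.21). At 57% of that stretch the path is not yet at its end: the energy there lies 38.2 kcal/mol above the minimum at the product end of the path. The step has a -2.1 kcal/mol reaction energy in electronic energy between the minima at the two ends of the path at B3LYP-D3(BJ)/def2-SVP in the gas phase.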